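The ring of atoms in which the bonds change has five members at the transition state of this step, and it is built from the two partners of this reaction: `CC(C)(C)[N+:2](=[CH2:7])[O-:4].FC(F)(F)[C:6]#[CH:1]>>CC(C)(C)[N:2]1[CH2:7][CH:1]=[C:6](C(F)(F)F)[O:4]1`. Three of the five atoms come from the nitrone `[CH2:7]=[N+:2]([O-:4])C(C)(C)C`: the methylene carbon C7, the nitrogen N2 and the oxygen O4. The remaining two, C6 and C1, are the alkyne carbons of `[CH:1]#[C:6]C(F)(F)F`. In the nitrone, N2 carries the tert-butyl group and a formal positive charge, O4 carries a formal negative charge, and a double bond joins C7 to N2. In the alkyne, C1 is the terminal carbon and bears the hydrogen, whereas C6 bears the trifluoromethyl group, and a triple bond joins them.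

Now trace the atoms from these two structures toward the product `CC(C)(C)[N:2]1[CH2:7][CH:1]=[C:6](C(F)(F)F)[O:4]1`. The methylene carbon C7 meets the hydrogen-bearing C1, and C7-C1 forms. The oxygen O4 meets the carbon that holds the trifluoromethyl group, and O4-C6 forms. Two bonds form in this way, and they join the two ends of the chain C7, N2, O4 to the two ends of the alkyne. C7-N2 drops to a single bond, and C1-C6 drops to a double bond. N2-O4 is drawn as a single bond on both sides of the arrow. The drawn product has a five-membered ring, running N2, C7, C1, C6, O4 and back to N2. N2 keeps the tert-butyl group, C6 keeps the trifluoromethyl group, C1 keeps its hydrogen and C7 keeps both of its hydrogens. The formal charges of the nitrone are gone: the product is drawn neutral at every atom. The next question is how high the barrier of this step is.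

No structure was relaxed in a solvent: each number there rests on single points at the gas-phase geometries and is set against the gas phase; energies are electronic, at B3LYP-D3(BJ)/def2-SVP, the barrier counted from the complex of the two partners; 0.5 kcal/mol or less counts as about the same. For this saddle point the calculation finds a barrier of 9.2 kcal/mol in the gas phase. In acetonitrile the conductor-like model raises the barrier by 1.1 kcal/mol and SMD raises it by 0.5 kcal/mol: the second counts as about the same as in the gas phase. In toluene the conductor-like model raises the barrier by 0.6 kcal/mol and SMD raises it by 0.2 kcal/mol: the second counts as about the same as in the gas phase. In the conductor-like model the barrier comes out about the same in acetonitrile and in toluene: 0.5 kcal/mol apart. The charges are IAO charges. The labelled atoms are C7, N2 and O4 of the nitrone and C1 and C6 of the alkyne as drawn: C7-C1 and O4-C6 form, C7-N2 drops to a single bond and C1-C6 drops to a double bond. At the transition state the labelled atoms bear 0.21 e less charge, signs aside, than at the reactant end of the path. In every 100 steps computed alike whose labelled atoms bear over 0.10 e less charge, signs aside, at the transition state, acetonitrile in the conductor-like model lowers the barrier in 31, raises it in 33 and leaves it about the same in 36: this step belongs to the 33 with the higher barrier; in SMD acetonitrile leaves this step's barrier about the same.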